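Read the starting material `c1ccc(O[C:4]([O:8][CH2:9][CH:2]=[CH2:1])=[CH2:3])cc1` as drawn. C4 carries two oxygens: the one of the phenoxy group and O8, which leads through the methylene C9 to the vinyl end C2 and C1. C4 is also doubly bonded to the methylene C3. In the step C3-C1 forms and O8-C9 breaks. C4-O8 rises to a double bond, and so does C9-C2, while C3-C4 drops to a single bond, as does C2-C1. The result is the phenyl ester `C=CCCC(=O)Oc1ccccc1`. At the saddle point the reacting atoms form a ring of six atoms, in a boat shape.

The forecaster reasoned that the second oxygen on C4 feeds electron density into the vinyl part and should ease the climb compared with a bare allyl vinyl ether. It reasoned that a boat suffers eclipsing and a repulsion across the ring, so the barrier should lie above that of a chair. For the reaction energy the forecaster argued that trading the double bond at C4 for an ester carbonyl should release a lot of energy, and that the aryl oxygen would stabilise the ester further.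

Before any energy, the convention: barriers are counted from the reactant at its lowest located minimum; unless something else is named they are given in electronic energy, in the gas phase, at ωB97M-V/def2-TZVP//B3LYP-D3(BJ)/def2-SVP. For this saddle point the calculation finds a barrier in electronic energy above the reactant at its lowest located minimum at ωB97M-V/def2-TZVP//B3LYP-D3(BJ)/def2-SVP in the gas phase that comes to 27.8 kcal/mol. The blind forecast of 30.0 kcal/mol for the barrier in electronic energy above the reactant at its lowest located minimum at ωB97M-V/def2-TZVP//B3LYP-D3(BJ)/def2-SVP in the gas phase came out 2.2 kcal/mol too high. On the energy of the whole step, the blind forecast of -27.0 kcal/mol for the reaction energy in electronic energy between the separate, relaxed molecules of the two sides at ωB97M-V/def2-TZVP//B3LYP-D3(BJ)/def2-SVP in the gas phase came out 6.5 kcal/mol too high.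

That was the bare electronic energy; other kinds are quoted for the same saddle point. As the next kind, going from electronic energy to electronic energy with zero-point energy at B3LYP-D3(BJ)/def2-SVP in the gas phase lowers the barrier, counted from the reactant at its lowest located minimum, by 1.3 kcal/mol. One kind further, going from electronic energy to enthalpy at B3LYP-D3(BJ)/def2-SVP in the gas phase lowers the barrier, counted from the reactant at its lowest located minimum, by 1.7 kcal/mol. With the free energy, going from electronic energy to free energy (harmonic, 1 atm) at B3LYP-D3(BJ)/def2-SVP in the gas phase moves the barrier, counted from the reactant at its lowest located minimum, by 0.1 kcal/mol, which counts as about the same. When the low modes are treated after Grimme, going from electronic energy to free energy (low modes after Grimme, 1 atm) at B3LYP-D3(BJ)/def2-SVP in the gas phase moves the barrier, counted from the reactant at its lowest located minimum, by 0.6 kcal/mol, which counts as about the same. The standard state is the agreed amount of each species per volume at which it is counted, and for dissolved species it is a fixed concentration in place of a fixed pressure. With that choice the climb comes out as a barrier in free energy (harmonic, 1 M) above the reactant at its lowest located minimum at ωB97M-V/def2-TZVP//B3LYP-D3(BJ)/def2-SVP in the gas phase that comes to 27.7 kcal/mol.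

Then the level of theory: on the geometries optimised at B3LYP-D3(BJ)/def2-SVP, the saddle point's and those of the minima on both sides, the barrier in electronic energy above the reactant at its lowest located minimum in the gas phase comes to 22.0 kcal/mol at B3LYP-D3(BJ)/def2-SVP, 28.0 kcal/mol at M06-2X/6-311+G(d,p), 26.7 kcal/mol at ωB97X-D/6-311+G(d,p) and 27.8 kcal/mol at ωB97M-V/def2-TZVP. Against the geometry's own level, set against B3LYP-D3(BJ)/def2-SVP, M06-2X/6-311+G(d,p)//B3LYP-D3(BJ)/def2-SVP raises the barrier, counted from the reactant at its lowest located minimum, by 5.9 kcal/mol, both in electronic energy in the gas phase. Likewise, set against B3LYP-D3(BJ)/def2-SVP, ωB97X-D/6-311+G(d,p)//B3LYP-D3(BJ)/def2-SVP raises the barrier, counted from the reactant at its lowest located minimum, by 4.7 kcal/mol, both in electronic energy in the gas phase.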